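The reaction as drawn is `c1c(cccc1)[C@H]1[C@H]2NCC[C@@]([N:2]3CCCC3)(C1)C[C@H]2c1ccccc1.c1cc(ccc1F)[CH2:4][Br:7]>>C1[N+:2]([CH2:4]c2ccc(F)cc2)([C@]23CCN[C@H]([C@H](c4ccccc4)C2)[C@@H](C3)c2ccccc2)CCC1.[Br-:7]`. The forecaster thought at once of charge separation, since two neutral molecules would give a quaternary ammonium cation and a bromide anion. It reasoned that nothing would stabilise this separation, and it expected a strongly polarised transition state with an ion-pair character. The forecaster reasoned that the aromatic ring on C4 should conjugate with that carbon at the transition state and that bromide should be a good leaving group. The nucleophile was thought to be the difficulty. N2 should keep its lone pair fairly exposed in the pyrrolidine ring, but it was thought to suffer from its attachment to a fully substituted carbon of a rigid cage with two phenyl groups. The forecaster expected that approach to C4 would raise the energy, and it reasoned that the forming bond should be slightly longer than in a small amine. The forecaster pictured the carbon-bromine bond as strongly stretched and the forming bond as fairly advanced. The forecaster reasoned that the free-energy cost of bringing two molecules together should come on top of the electronic barrier.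

As drawn, the step is an SN2 attack on an alkyl halide by a tertiary amine. In the product N2 bears a formal positive charge and is bonded to C4, and bromine is present as bromide. A neural network potential named OrbMol v2 supplied the structures and energies. Throughout, barriers count from the separate molecules, as gas-phase free energy (298 K, 1 atm, low modes after Grimme), where nothing else is named. For the step as drawn, the calculation yields a 36.2 kcal/mol barrier. The blind guess of 33.0 kcal/mol for the barrier turned out 3.2 kcal/mol too low. The barrier rests on a single initial conformer.

Now the transition state itself. Bond orders (Wiberg) and charges are those of GFN2-xTB. Among the charges, the substrate has given up charge at the saddle point, and the fluorobenzyl bromide has taken up charge at the transition state. N2-C4 forms between the two reactants. The computation returns an N2-C4 bond order of 0.38 at the saddle point. The optimised structures have N2-C4 of length 1.54 Å at the product end of the path and an N2-C4 distance of 1.99 Å at the saddle point. The guess of 2.08 Å for N2-C4 was 0.09 Å too long. C4-Br7 breaks. For this bond the computed value is a C4-Br7 bond order of 0.41. The optimised geometries show C4-Br7 of length 1.96 Å at the reactant end and a C4-Br7 distance of 2.64 Å at the saddle point. The forecast of 2.55 Å for C4-Br7 ended up 0.09 Å too short. The potential approximates ωB97M-V with def2-TZVPD.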